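Both paths start from the same kind of ring, and I read it the way I read any starting material on a page. `COC[C@@H:1]1[CH:6]=[CH:9][CH2:3][O:4][C:5]1=O` is a six-membered cyclic ester. C1, C6, C9, C3, O4 and C5 make up the ring, with the carbonyl carbon at C5, the ring oxygen at O4, a methylene at C3, a carbon-carbon double bond between C6 and C9, and a methoxymethyl group hanging from C1. The other path starts from `COC[C@H:1]1[CH:6]=[CH:9][CH2:3][O:4][C:5]1=O`, the same connectivity with the opposite hand drawn at C1. The two drawings are mirror images, and either enantiomer can take either path.

Both paths lose carbon dioxide from this ring. The departing molecule is built from C5, O4 and the carbonyl oxygen. For it to leave, C1-C5 breaks and C3-O4 breaks, in the same step. Two bonds break and none forms. What stays behind is a chain of four carbons, C1, C6, C9 and C3, carrying the methoxymethyl group at the C1 end. Counting bonds in the drawn structures, C1-C6 rises to a double bond, C9-C3 rises to a double bond, C6-C9 drops to a single bond, and O4-C5 rises to a double bond. Written out for the first path, the whole change is `COC[C@@H:1]1[CH:6]=[CH:9][CH2:3][O:4][C:5]1=O>>COC/[CH:1]=[CH:6]\[CH:9]=[CH2:3].O=[C:5]=[O:4]`.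

Where, then, is the fork? The list of bonds that change is the same on both paths. The difference lies in the geometry of the double bond at the substituted end of the chain: the diene comes out as `C=C/C=C\COC`, the Z-alkene, on one path and as `C=C/C=C/COC`, the E-alkene, on the other. That leaves three plain questions. How far have the two breaking bonds stretched at each transition state? How high is each barrier? And what separates the two transition states, given the shared bond list?

For the talk of bonds below, by bond order is meant the Wiberg bond order in the IAO basis, by charge the IAO charge, at B3LYP-D3(BJ)/def2-SVP. Take the Z-alkene path: the optimised saddle point has lengths of 1.77 Å for C1-C5 and 2.19 Å for C3-O4 at the Z-alkene transition state. On the E-alkene path, the same pair of bonds comes to lengths of 1.81 Å for C1-C5 and 2.13 Å for C3-O4 at the E-alkene transition state.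

Now the energy. What follows is electronic energy at ωB97M-V/def2-TZVP on geometries from B3LYP-D3(BJ)/def2-SVP in the gas phase wherever nothing else is named, with each barrier counted from the reactant at its lowest located minimum. Setting the two paths side by side, going from the Z-alkene path to the E-alkene path lowers the barrier in electronic energy above the reactant at its lowest located minimum at ωB97M-V/def2-TZVP//B3LYP-D3(BJ)/def2-SVP in the gas phase by 5.5 kcal/mol, from 52.0 kcal/mol to 46.5 kcal/mol. With both barriers on the table, the E-alkene path is favoured over the Z-alkene path, of the paths computed.

What sets the two transition states apart? Start with the carbon-carbon bond that is breaking. C1-C5 at the E-alkene transition state, 1.81 Å, is longer than that bond at the Z-alkene transition state, 1.77 Å. Then the carbon-oxygen bond: C3-O4 at the Z-alkene transition state, 2.19 Å, is longer than that bond at the E-alkene transition state, 2.13 Å. Within each structure, which of the two breaking bonds has come further? At the Z-alkene transition state, C1-C5 is less advanced than C3-O4, and C3-O4 is further along than C1-C5 at the E-alkene transition state. Where along the path do these structures stand? The transition state is central in both paths. And the charges on the atoms of the breaking bonds? The two paths are about the same in the charge on C1, the charge on C3, the charge on O4 and the charge on C5, all at the transition state.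

Next, the far end of the reaction, with the diene and carbon dioxide apart from each other. The reaction energy in electronic energy between the separate, relaxed molecules of the two sides at ωB97M-V/def2-TZVP//B3LYP-D3(BJ)/def2-SVP in the gas phase on the Z-alkene path, 3.3 kcal/mol, is higher than that on the E-alkene path, 1.7 kcal/mol. One further pair of numbers is there to read beside the gap given above: the barrier in electronic energy above the reactant at its lowest located minimum at B3LYP-D3(BJ)/def2-SVP in the gas phase on the Z-alkene path, 46.2 kcal/mol, is higher than that on the E-alkene path, 40.9 kcal/mol.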